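`C=C/[CH:2]=[CH:1]\[CH:5]=[CH:6]/[CH2:4]c1ccc(Cl)cc1>>C=C[CH2:2]/[CH:1]=[CH:5]\[CH:6]=[CH:4]\c1ccc(Cl)cc1`

`C=C/[CH:2]=[CH:1]\[CH:5]=[CH:6]/[CH2:4]C(F)(F)F>>C=C[CH2:2]/[CH:1]=[CH:5]\[CH:6]=[CH:4]\C(F)(F)F`

One class holds both reactions shown: taken from left to right as drawn, either one is a [1,5]-sigmatropic hydrogen shift.

Same in both the 4-chlorophenyl member and the trifluoromethyl member: an open chain of seven carbons with a vinyl end on C2, the named atoms running C2, C1, C5, C6, C4 along it. Left-hand side, either member: C4 is the saturated carbon, carrying H4, a second hydrogen and the varied group. Right-hand side, either member: C2 is the saturated carbon, carrying the former H4 and a second hydrogen, and C4 keeps one hydrogen and the varied group. Bond changes, told once for both: the right-hand side has the H4-C2 bond, which the left-hand side lacks, and the H4-C4 bond is gone. C4-C6 rises to a double bond, and so does C5-C1. C6-C5 drops to a single bond, and so does C1-C2. Now the one thing that differs: the group on C4 is a 4-chlorophenyl group in the 4-chlorophenyl member and a trifluoromethyl group in the trifluoromethyl member. On both sides it sits directly on C4, an atom whose bonds change. From C2 it is further off, with C1, C5, C6 and C4 in between.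

Reaction energies are ranked with their signs, the more negative being the lower, and not ranked at 1.0 kcal/mol or less apart; the structures of reactants and products were optimised once, in the gas phase, and both media use them; right-hand side less left-hand side, taken between the reactant and the product, each at its lowest located minimum: that is either member's reaction energy; only the medium changes; the reaction energies stay electronic and at B3LYP-D3(BJ)/def2-SVP.

The 4-chlorophenyl member has a reaction energy of 0.8 kcal/mol in the gas phase, the trifluoromethyl member one of 7.8 kcal/mol; the two differ by 7.0 kcal/mol, with the 4-chlorophenyl member the lower.

In a conductor-like polarizable continuum model of toluene the 4-chlorophenyl member shows a reaction energy of 0.8 kcal/mol, the trifluoromethyl member one of 8.0 kcal/mol: the 4-chlorophenyl member is lower in reaction energy by 7.2 kcal/mol.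

The trifluoromethyl member's reaction energy less the 4-chlorophenyl member's equals the energy of an exchange on paper, in which the trifluoromethyl member's reaction runs forwards and the 4-chlorophenyl member's backwards.

The shifts from the gas phase to the conductor-like model of toluene are 0.0 kcal/mol (the 4-chlorophenyl member) and +0.2 kcal/mol (the trifluoromethyl member); that takes the difference from +7.0 kcal/mol to +7.2 kcal/mol: a change of 0.2 kcal/mol.

From 105 reactions of this class 146 pairs were formed and counted: the median sizes are 0.2 kcal/mol for the shift of a reaction energy and 0.2 kcal/mol for the change of a difference; in eight pairs out of ten the change stays at 0.4 kcal/mol or less; a lower member is named in the gas phase in 81 pairs; in the conductor-like model of toluene that member stays lower in 71, gives way in none, and the call is too close in 10; this pair was itself counted.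

For a pair of the class that was not counted, no correction is applied: the difference in the gas phase is taken over in the conductor-like model of toluene, and eight times out of ten that misses by 0.4 kcal/mol or less; of the 81 ranked pairs the ranking survives in 71; here the difference is no steadier than a single reaction energy, whose median shift is 0.2 kcal/mol against 0.2 kcal/mol; whether the continuum model is right in itself, these counts do not say.

This pair: a change of 0.2 kcal/mol in the difference, within the 0.4 kcal/mol that covers eight pairs in ten; the ranking is the same both times: the 4-chlorophenyl member lies lower in the gas phase and in the conductor-like model of toluene.

How often such an estimate holds was counted on some computed cases of the class; for further cases it may hold less often.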